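A: The step as drawn is `Fc1ccc(cc1)/[CH:5]=[CH:9]/C(=O)c1ccc[nH]1.[CH:1]1C[CH:3]=[CH:4][CH:8]=1.FC(c1cc(C(F)(F)F)cc(NC(NC2CCCCC2)=S)c1)(F)F>>c1(C(=O)[C@@H:9]2[C@@H:1]3[CH:8]=[CH:4][C@@H:3](C3)[C@H:5]2c2ccc(cc2)F)[nH]ccc1.C(F)(c1cc(NC(=S)NC2CCCCC2)cc(C(F)(F)F)c1)(F)F`. The forecaster reasoned that the thiourea would take no covalent part and that its two nitrogen-hydrogen groups would bind the carbonyl oxygen.

B: What did it have to go on?

A: The forecaster had the drawings, the bonds that change, the method and what was asked, but no number.

B: Which of the two new bonds did it put in front?

A: The forecaster reasoned that polarisation by the carbonyl group would place the largest acceptor coefficient on C5. C3 should therefore attack there, and C5-C3 should be clearly more advanced than C9-C1 in the transition state. The forecaster argued that thiourea binding would increase this imbalance by building enolate-like charge on C9 and the carbonyl unit. That charge should leave C9-C1 long.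

B: Was anything expected to pull against that?

A: The forecaster thought the fluorophenyl group on C5 would partly oppose the imbalance. Its conjugation with the alkene would have to be partly given up. C5-C3 should then be slightly loose for a strongly polarised case.

B: And the barrier?

A: The forecaster judged the acyl pyrrole a somewhat weakened acceptor, because the ring should donate into the carbonyl group. The aryl group should also stabilise the alkene through conjugation. The forecaster expected both effects to raise the barrier relative to a simple enone, while thiourea binding should lower it. The forecaster reasoned that counting from partners bound together would give a value above the one from separated species.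

B: What does the calculation say about this step?

A: As drawn, the step is a Diels-Alder reaction of an unsaturated carbonyl compound with a thiourea beside it.

A: The neural network potential OrbMol v2 yielded the energies and structures. The potential aims to copy ωB97M-V/def2-TZVPD. A small network trained on related steps at the potential's target DFT level corrected geometries and energies alike. The scale is gas-phase electronic energy, from the reactant-side minimum; at the reactant end the molecules form a single complex.

B: How high is it, then?

A: The computation finds an activation barrier of 19.9 kcal/mol. The blind guess of 17.0 kcal/mol for the barrier was 2.9 kcal/mol too low. For the whole step there is an energy change of -18.9 kcal/mol from one end of the path to the other, where the products remain together as one complex. The barrier is counted from one conformer and arrangement of the partners, and a lower one is not ruled out.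

B: What about the bond at C5?

A: The optimised saddle point has a C5-C3 distance of 2.06 Å in the transition structure. The forecast of 2.12 Å for C5-C3 ended up 0.06 Å too long. Wiberg bond orders are those of GFN2-xTB. On that measure, the transition state shows a C5-C3 bond order of 0.40 in the transition state. In the product, the calculation yields a C5-C3 distance of 1.57 Å at the path's product end.

B: How do the bonds of the two reactants look at the transition state?

A: The alkene bond of the substrate shows a C9-C5 bond order of 1.38 at the saddle point. The cyclopentadiene shows a C3-C4 bond order of 1.41, a C4-C8 bond order of 1.41 and a C8-C1 bond order of 1.49.

B: And the bond at C9?

A: The transition state carries a C9-C1 bond order of 0.24. The product has a C9-C1 separation of 1.57 Å at the end of the path. C9-C1 at the transition state, 2.35 Å, is longer than C5-C3, 2.06 Å. The blind guess of 2.65 Å for C9-C1 in the transition structure came out 0.30 Å too long. The drawing leaves out a hydrogen bond from a hydrogen on nitrogen of the aryl cyclohexyl thiourea to a carbonyl oxygen, present at all three points. The drawing leaves out a hydrogen bond from another hydrogen on nitrogen of the aryl cyclohexyl thiourea to a carbonyl oxygen, present at all three points. The carbonyl group on the alkene lies under the diene (endo), and the other approach is not told here.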